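Start with the bonds that have to be made and broken, and read them off the labels of this step: `C=[C:9]1[C-:3](O)[C:2](C)(C)[N@H+:8]1N>>C=[C:9]([C:3](O)=[C:2](C)C)[NH:8]N`. In this step, as in every member of its class, a carbon-nitrogen bond breaks and a carbon-carbon single bond becomes a double bond; the members are steps that start from one molecule, all from a public data set and recomputed here. The sorting looks at the changing bonds and at which of them share an atom, at nothing beyond in the molecule; the members hold up to 10 non-hydrogen atoms.

What do you have in front of you? The reactant is a single molecule built on a four-membered ring, and you can trace that ring as N8, C2, C3, C9 and back to N8. Which atom carries what? N8 bears one hydrogen, an amino group and a formal positive charge. C2 bears two methyl groups. C3 bears a hydroxyl group and a formal negative charge. C9 bears a methylene group, joined to it by a double bond outside the ring.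

Now, which bond is made and which is broken? N8-C2 breaks, and that opens the ring. You will find no new bond between atoms that were apart in the reactant. What happens between C3 and C2, then? C3-C2 rises to a double bond.

What do you get? The product is an open chain with neither formal charge left. N8 is bonded to C9 as its one carbon neighbour and bears its hydrogen and the amino group, while the new double bond joins C3, with its hydroxyl group, to C2, with its two methyl groups.

In this class one molecule passes through the saddle point; its barriers here are measured from the minimum at the reactant end of the path, at B3LYP-D3(BJ)/def2-SVP, on that level's own geometries and harmonic frequencies, the gas ideal at 1 atm, 298.15 K. The Gibbs free energy of activation is the electronic barrier plus the changes in zero-point energy and thermal enthalpy, plus the entropy term, which is minus the temperature times the change in entropy. This step has an electronic barrier of 7.5 kcal/mol; in free energy it stands at 7.2 kcal/mol: a correction of -0.3 kcal/mol. 74 steps of the class are counted: their median correction is -1.0 kcal/mol, and four of five run from -1.6 kcal/mol to -0.5 kcal/mol; this step's correction lies over that range. Taking 1.0 kcal/mol off the electronic barrier of each of these steps gave the one in free energy to within 0.6 kcal/mol in at least four cases in five: the margin to keep. The rule's answer for this step is 6.5 kcal/mol, the calculated barrier 7.2 kcal/mol; they part by 0.7 kcal/mol: outside the margin.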